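The groups at the reacting atoms can be read from the reaction as drawn, `CC(=O)[N-:1][N+:7](C)=[CH2:9].OC[C:4]#[CH:8]>>CC(=O)[N:1]1[N:7](C)[CH2:9][C:4](CO)=[CH:8]1`: an acetyl group on N1, a methyl group on the neighbouring N7, two hydrogens on C9, a hydroxymethyl group on C4 and one hydrogen on C8. The step drawn here, read from left to right, is a 1,3-dipolar cycloaddition of an azomethine imine to an alkyne.

The left-hand molecule, `[CH2:9]=[N+:7](C)[N-:1]C(C)=O`, has its reacting atoms in the three-atom chain N1, N7, C9. N1 carries a negative formal charge and is bonded to the carbonyl carbon of the acetyl group and to N7. N7 carries a positive formal charge and is bonded to N1, to its methyl group and, by a double bond, to C9, the methylene end of the chain. The partner, `[CH:8]#[C:4]CO`, has a triple bond between C4 and C8. C8 is the terminal alkyne carbon, and C4 is the internal one. The hydroxyl group stands on the carbon attached to C4, one atom away from the reacting pair.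

Two bonds form. C9-C4 joins the methylene end of the chain to the alkyne carbon that bears the hydroxymethyl group, and N1-C8 joins the acetyl-bearing nitrogen to the terminal alkyne carbon. C9-N7 drops to a single bond, and C4-C8 drops from a triple to a double bond. What is new in the product, `CC(=O)[N:1]1[CH:8]=[C:4](CO)[CH2:9][N:7]1C`, is a five-membered ring of N1, N7, C9, C4 and C8, with no formal charge on either nitrogen. C9 now stands as a ring methylene between N7 and C4, and the ring's one carbon-carbon double bond lies between C4, with its hydroxymethyl group, and C8, with its hydrogen.

The geometries come from B3LYP-D3(BJ)/def2-SVP; the barriers, electronic energies in the gas phase, count from the separated molecules. From B3LYP-D3(BJ)/def2-SVP to ωB97M-V/def2-TZVP this step's barrier goes from 7.0 kcal/mol to 12.1 kcal/mol: by +5.1 kcal/mol. In its class, 53 steps computed alike, the same change comes to +4.9 kcal/mol in the median and to between +4.2 kcal/mol and +6.0 kcal/mol in eight of ten: this step lies inside that span. A next step of this class computed alike: its barrier at B3LYP-D3(BJ)/def2-SVP plus the class's median, give or take 1.1 kcal/mol, is what to expect at ωB97M-V/def2-TZVP: it held in eight of ten or more of these steps. This step's own sum, 11.9 kcal/mol, misses its barrier at ωB97M-V/def2-TZVP by 0.2 kcal/mol: within the allowance; without the median added the miss is 5.1 kcal/mol; this step is itself among the 53 steps counted.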